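Which bonds change when the substrate meets the norbornene, and how high does the barrier lie?

Good question; let us begin with the drawing: `[C@H]1(C[C@H](CC1)CNC(c1ccc(-[c:7]2[n:8][n:1][c:9]([n:2][n:6]2)C)cc1)=O)c1c[nH]cn1.[C@H]12C[C@@H]([CH:4]=[CH:3]2)CC1>>[nH]1cc(nc1)[C@H]1CC[C@H](CNC(c2ccc(cc2)[C@@:7]23[C@H:4]4[C@H:3]([C@@H]5CC[C@H]4C5)[C@@:9]([N:2]=[N:6]2)([N:1]=[N:8]3)C)=O)C1`. The central ring of the substrate has six atoms, four of them nitrogen. Its two carbons are C9 and C7. C9 carries a methyl group. C7 carries a benzene ring, which bears an amide group in the para position. In the norbornene the reacting atoms are C3 and C4, the two carbons of the double bond. Each of them carries one hydrogen and stands next to a bridgehead carbon.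

This is a cycloaddition of an alkene to a tetrazine, as far as the bicycle that still holds nitrogen.

Now compare the two sides of the drawing. C7-C4 forms and C9-C3 forms, and these are the two new bonds. C4-C3 becomes a single bond. In the ring, N2-N6 turns into a double bond, and N8-N1 does the same. C9 and C7 each carry four single bonds in the product.

That leaves several open questions for you to keep in mind. How long are the two new bonds at the transition state, and do they match? How much double-bond character do the changing bonds show there? Which partner gives up charge? How high is the barrier, and where does the step finish?

One word on terms: bond orders (Wiberg) and charges come from GFN2-xTB. Both geometries and energies were computed with OrbMol v2 (a neural network potential). The potential was built to copy ωB97M-V with def2-TZVPD. Energies and geometries both carry a correction from a small network taught on similar steps at the potential's target DFT level.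

Take the lengths to begin with. The saddle point shows a C7-C4 distance of 2.20 Å and C9-C3 at 2.15 Å. For comparison, the computation shows a C7-C4 length of 1.56 Å in the path's last minimum and C9-C3 measuring 1.55 Å at the product end of the path.

Now return to the saddle point and its bond orders. The transition state has C7-C4 with a bond order of 0.27 in the transition structure and C9-C3 with a bond order of 0.30. The former alkene bond appears there as C4-C3 with a bond order of 1.52. In the ring, the transition state has N2-N6 with a bond order of 1.56 and N8-N1 with a bond order of 1.51.

Which partner gives up charge? The norbornene has given up electron density at the saddle point, and the substrate has taken up electron density at the saddle point.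

Now for the energies: barriers are counted from the complex of both partners, as gas-phase electronic energy.

How high is the step? The computation yields a barrier of 15.1 kcal/mol. And for the overall balance of the step, it gives a -21.9 kcal/mol reaction energy between the two end minima. Just one starting arrangement and conformer of the partners was followed.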